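In `C[C@:6]1([CH:3]=O)[CH:8]=[CH:1][CH:7]=[C:5]1Oc1ccccc1>>C[C:6]1=[C:5](Oc2ccccc2)[CH:7]=[CH:1][C@@H:8]1[CH:3]=O` the bond to make is C3-C8 and the bond to break is C3-C6. As drawn, from left to right, this step is a [1,5]-sigmatropic shift of an acyl group around a cyclopentadiene ring.

The reactant is built on a five-membered carbon ring, running C6, C8, C1, C7, C5 and back to C6. C8-C1 and C7-C5 are its two double bonds, and C1-C7 is the single bond between them. C6 is the ring atom outside both double bonds. It carries four carbons: its ring neighbours C8 and C5, a methyl group, and the formyl group, whose carbon is C3. That makes C6 a stereocentre as drawn. C8, C1 and C7 each carry one hydrogen. C5 carries no hydrogen; it holds a phenoxy group through the oxygen atom.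

The formyl group passes from C6 to its ring neighbour C8, attached through C3 on both sides of the arrow. The other neighbour of C6, C5, is the carbon with the phenoxy group. In the same step the ring bonds rearrange: C6-C5 rises to a double bond, C1-C7 rises to a double bond, C8-C1 drops to a single bond and C7-C5 drops to a single bond.

The product is again a cyclopentadiene on the same five ring atoms. Its new ring carbon outside the double bonds is C8, which now bears the formyl group and its hydrogen and is the stereocentre of the product. C6 now bears the methyl group as a member of a double bond, next to C5 with its phenoxy group.

Barriers from the reactant at its lowest located minimum, in electronic energy, in the gas phase, on geometries optimised at B3LYP-D3(BJ)/def2-SVP. +0.9 kcal/mol: by so much this step's barrier moves from B3LYP/def2-SVP, 13.8 kcal/mol, to B3LYP-D3(BJ)/def2-SVP, 14.7 kcal/mol. Over 136 steps of the class, computed alike, that change has a median of +0.4 kcal/mol; its middle eight tenths run from -0.3 kcal/mol to +1.2 kcal/mol: this step lies inside that span. Between B3LYP/def2-SVP and B3LYP-D3(BJ)/def2-SVP the class's median move is small, +0.4 kcal/mol: on a next step of this class computed alike it is the allowance that counts: 0.8 kcal/mol around the barrier at B3LYP/def2-SVP with the median added, as in eight of ten or more of these steps. For this step the sum is 14.2 kcal/mol and the barrier at B3LYP-D3(BJ)/def2-SVP 14.7 kcal/mol: 0.5 kcal/mol apart, within the allowance; taken as it is, the barrier at B3LYP/def2-SVP misses that at B3LYP-D3(BJ)/def2-SVP by 0.9 kcal/mol; this step is one of the 136 steps counted.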